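The forecaster saw the drawn structures, the list of bonds that change, the level and the medium, and no computed number. The reactant `Nc1cc[nH]c1` is a five-membered ring with one ring nitrogen and an exocyclic amino group. In the labelled form `c1cc([NH2:8])[cH:5][nH]1`, the amino nitrogen is N8. The ring carbon C5 lies between the amino-bearing carbon and the ring nitrogen, and it carries H5. In the step C5-H5 breaks. In the same step N8-H5 forms. The product `c1cc([NH3+:8])[c-:5][nH]1` is drawn with a positive formal charge on N8 and a negative formal charge on C5.

The forecaster pictured the hydrogen bridging two atoms that are separated by one carbon only. It reasoned that such a cyclic arrangement should be costly, since the angle at the migrating hydrogen would lie away from linear. The forecaster argued that donor and acceptor orbitals would be poorly directed toward each other. The forecaster thought that a product with separated charges should lie very high above the neutral starting molecule where no surroundings stabilise the charges. In the forecaster's view the amino group would not help a carbanion at the neighbouring carbon, and only the ring nitrogen next to it was thought to offer some relief. From a strongly unfavourable energy balance the forecaster inferred that the transition state should be late. The carbon-hydrogen bond was expected to be substantially stretched there, and the new bond to nitrogen was expected to be already fairly short. The hydrogen should therefore stand closer to nitrogen than to carbon. The barrier was expected to consist of the energy balance of the reaction plus the cost of the cyclic geometry.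

The geometry of the migrating hydrogen is the natural starting point. At the outset the optimised structure has C5-H5 measuring 1.09 Å at the reactant end of the path. The saddle point, characterised by a single imaginary frequency of 1437i cm-1, shows C5-H5 measuring 1.57 Å at the transition state. For the breaking bond, the forecast of 1.42 Å for C5-H5 is 0.15 Å shorter than the calculated value and counts as a hit. The new bond is found with N8-H5 measuring 1.27 Å, on its way to N8-H5 measuring 1.04 Å at the product end of the path. The blind forecast of 1.30 Å for N8-H5 at the transition state is 0.03 Å longer than the calculated value and counts as a hit.

How the two changes share the motion at the saddle point comes next. In the vibration that carries the system over the top, N8-H5 makes up 51% of the stretching of the two forming and breaking bonds in the imaginary mode. A second view comes from the electronic structure, where by bond order is meant the Wiberg bond order in the IAO basis, by charge the IAO charge, at B3LYP-D3(BJ)/def2-SVP. The calculation assigns a bond order of 0.49 for N8-H5 at the transition state and a bond order of 0.40 for C5-H5. Expressed as progress, N8-H5 has covered 60% of the way to its product bond order, and C5-H5 has covered 62% of the way to its product bond order. As to their relative timing, along the path C5-H5 and N8-H5 change together, and the path has a single stage. Regarding the position of the saddle point along the path, the blind forecast that the transition state would be late holds: the transition state is late.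

The charges describe the same passage atom by atom. On the carbon, a charge of -0.18 e on C5 at the reactant end of the path is followed by a charge of -0.33 e on C5 at the transition state. The nitrogen carries a charge of -0.50 e on N8 at the reactant end of the path and then a charge of -0.38 e on N8 at the transition state. The hydrogen itself has a charge of 0.13 e on H5 at the reactant end of the path and a charge of 0.25 e on H5 at the transition state.

The energies remain. Throughout, energies are given in electronic energy at M06-2X/def2-TZVP//B3LYP-D3(BJ)/def2-SVP in the gas phase, unless something else is named, and a barrier is counted from the minimum at the reactant end of the path. Between its two ends the path has a reaction energy of 63.8 kcal/mol in electronic energy between the minima at the two ends of the path at M06-2X/def2-TZVP//B3LYP-D3(BJ)/def2-SVP in the gas phase. The passage over the saddle point costs a 74.5 kcal/mol barrier in electronic energy above the minimum at the reactant end of the path at M06-2X/def2-TZVP//B3LYP-D3(BJ)/def2-SVP in the gas phase. In terms of height, the blind forecast of 68.0 kcal/mol for the barrier in electronic energy above the minimum at the reactant end of the path at M06-2X/def2-TZVP//B3LYP-D3(BJ)/def2-SVP in the gas phase lies 6.5 kcal/mol under the calculated value.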